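I start with the drawing: `O=C(Cn1c(nc2cc(c(cc12)Cl)Cl)C1CCNCC1)N/N=C/c1cc(OC)c(OC)c(OC[CH:4]=[CH2:5])[c:7]1>>O=C(N/N=C/c1[c:7]2c(OC[CH:4][CH2:5]2)c(c(OC)c1)OC)Cn1c2c(nc1C1CCNCC1)cc(Cl)c(Cl)c2`. C7 is the radical carbon of the benzene ring, and it carries no hydrogen. On one side of it stands the ring carbon that bears the allyloxy oxygen. On the other side stands the ring carbon that bears the side chain with the carbon-nitrogen double bond. Two methoxy groups sit on the same ring. The allyl group hangs from the oxygen next to C7: a methylene, then C4, then the terminal methylene C5.

The drawing shows an attack of an aryl radical on an allyl group that closes a six-membered ring.

What has to change? C5-C7 forms. The new bond joins C5 to C7, so a ring closes through the oxygen. C5-C4 drops to a single bond. In the product as drawn, C4 carries the unpaired electron and C5 is a ring methylene.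

I have two questions now. How close do C5 and C7 come at the transition state? How far has the double bond stretched there?

I take the new bond now. The computation finds C5-C7 of length 2.38 Å at the transition state, and a C5-C7 distance of 1.51 Å at the path's product end. Next I take the old double bond. Here I find C5-C4 of length 1.32 Å at the path's reactant end, a C5-C4 distance of 1.34 Å at the saddle point and a C5-C4 distance of 1.48 Å at the path's end.

Now I need the energy. For everything that comes next, values are gas-phase electronic energy, counted from the minimum at the start of the path. The energies and coordinates rest on a neural network potential, OrbMol v2.

How high is the climb? The step has a barrier of 4.7 kcal/mol. A single initial conformer stands behind the barrier.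

And where does the step finish? I read off a -40.2 kcal/mol reaction energy, from one end of the path to the other. The potential imitates ωB97M-V in def2-TZVPD.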